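Notes on this one, groups at the reacting atoms as drawn in `CON(C)[CH2:1][N:7](C)[C:8](=O)O>>CON(C)/[CH:1]=[N:7]/C.O=[CH:8]O`: C1 is a methylene carbon with a nitrogen on each side, and C8 is the carbon of a carboxyl group on N7. A class here gathers steps in which the same bonds change; in this step a carbon-hydrogen bond forms, a carbon-hydrogen bond breaks, a carbon-nitrogen bond breaks and a carbon-nitrogen single bond becomes a double bond; its fellow members are steps that start from one molecule, from two public data sets, recomputed here. The class takes in which changing bonds share an atom and leaves out all else in a structure; in size the members go up to 10 non-hydrogen atoms. The single reactant is a carbamic acid, and C8 bears a carbonyl oxygen and a hydroxyl group in addition to N7. N7 is a tertiary nitrogen: its three carbons are C1, C8 and a methyl carbon. C1 bears two hydrogens, H1 being one of them. The other nitrogen on C1 carries a methyl group and a methoxy group. No formal charges are drawn on either side of the reaction. C1-H1 breaks and C8-H1 forms. N7-C8 breaks in the same step, and that cuts the reactant into two molecules. C1-N7 rises to a double bond. At the saddle point, C1, H1, C8 and N7 form a ring of four atoms. One product is `C/[N:7]=[CH:1]/N(C)OC`, and what is new in it is the double bond between C1 and N7, with one hydrogen on C1 and just C1 and a methyl carbon on N7. The other product is formic acid, `O=[CH:8]O`, where C8 now bears the former H1 in place of N7. Measured from the minimum at the reactant end of the path, the two barriers share one level, B3LYP-D3(BJ)/def2-SVP in the gas phase, which also gave geometries and harmonic frequencies; in this class one molecule passes through the saddle point. The energy that vibrations keep at absolute zero, the zero-point energy, differs between starting point and saddle point: that difference is added to the electronic barrier. This step's barrier is 77.9 kcal/mol in electronic energy and 73.5 kcal/mol with zero-point energy: a correction of -4.4 kcal/mol. Over 83 counted steps of the class: a median correction of -4.1 kcal/mol, -5.1 kcal/mol to -3.6 kcal/mol for four in five; this step's correction lies inside that range. Taking 4.1 kcal/mol off the electronic barrier of each of these steps gave the one with zero-point energy to within 1.0 kcal/mol in at least four cases in five: the margin to keep. For this step the median correction gives 73.8 kcal/mol, the computed barrier 73.5 kcal/mol: a gap of 0.3 kcal/mol, inside the margin.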